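Two bonds have to be made in `c1ccc([C:5]([CH:8]=[CH2:2])=[CH2:6])cc1.C=C[CH:9]=[O:4]>>C=C[C@@H:9]1[CH2:6][C:5](c2ccccc2)=[CH:8][CH2:2][O:4]1`: C6-C9 and C2-O4. C6-C5, C8-C2 and C9-O4 each drop to a single bond, and C5-C8 rises to a double bond. As drawn, from left to right, this step is a hetero-Diels-Alder reaction of a diene with a heterodienophile.

What are the two molecules? The diene `[CH2:2]=[CH:8][C:5](=[CH2:6])c1ccccc1` has a chain of four carbons running C6, C5, C8, C2. C6 and C2 are its two methylene ends, C8 bears one hydrogen, and C5 bears a phenyl ring. The partner `C=C[CH:9]=[O:4]` is acrolein, an aldehyde: C9 is the carbonyl carbon, double-bonded to O4, and it bears one hydrogen and a vinyl group.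

Which atom meets which? The methylene end C6, next to the phenyl-bearing C5, bonds to the carbonyl carbon C9. The other methylene end, C2, next to C8, bonds to O4. Each new bond thus joins one end of the diene to one end of the carbon-oxygen double bond. The phenyl ring and the vinyl group take part in none of the bonds that change, and each stays as drawn.

What shape does the transition state take? The calculation finds it endo, and at the saddle point the reacting atoms form a ring of six atoms.

What is new in the product? The molecule `C=C[C@@H:9]1[CH2:6][C:5](c2ccccc2)=[CH:8][CH2:2][O:4]1` holds a new six-membered ring of five carbons and one oxygen, closed by C6-C9 and C2-O4. O4 is now an ether oxygen between C9 and C2. C9 now bears O4, C6, the vinyl group and one hydrogen, and it is drawn as a stereocentre.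

Gas phase, electronic energies, barriers from the separated molecules; the geometries come from B3LYP-D3(BJ)/def2-SVP. 25.0 kcal/mol at M06-2X/def2-TZVP, 25.2 kcal/mol at ωB97M-V/def2-TZVP: this step's barrier moves by +0.2 kcal/mol between the two. Among the 638 steps of its class computed alike the median move is -0.2 kcal/mol; between -1.2 kcal/mol and +0.8 kcal/mol lie eight of ten: this step lies inside that span. A small median move, -0.2 kcal/mol: on a next step of this class computed alike allow for 1.0 kcal/mol around the barrier at M06-2X/def2-TZVP with the median added: so near the sum came to the barrier at ωB97M-V/def2-TZVP in eight of ten or more of these steps. Tried on this step: 24.8 kcal/mol expected, 25.2 kcal/mol found at ωB97M-V/def2-TZVP: off by 0.4 kcal/mol, inside the allowance.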